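Good, eyes on the board: here is the step as drawn, `Cn1cc[n:3]c1.C=CC[CH2:7][Br:9]>>C=CC[CH2:7][n+:3]1ccn(C)c1.[Br-:9]`. Start with what sits around the reacting atoms. On the left you have a five-membered ring with two nitrogens. N3 carries no substituent, its ring neighbours are two carbons, and the methyl group sits on the other nitrogen. What about the partner? C7 is a methylene carbon at the end of a four-carbon chain. It carries Br9 and two hydrogens, and its one carbon neighbour is another methylene. The carbon-carbon double bond stands at the other end of the chain and touches neither reacting atom. Which bonds change? N3-C7 forms and C7-Br9 breaks. Now look at the charges as drawn: two neutral molecules go in, and a ring cation and a bromide anion come out.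

As drawn, from left to right, this step is a Menshutkin-type alkylation of an azine or azole at nitrogen by an alkyl halide.

So what should you expect before any number? The forecaster reasoned that C7 should be a clean primary electrophile. It expected no assistance to bond breaking from the chain and only a slight penalty from the terminal alkene. The forecaster judged that bromide would be a good leaving group. It reasoned that sharing the positive charge across both ring nitrogens would lower the barrier and the overall energy. The forecaster expected a reaction that clearly releases energy. It thought that charge separation would offset part of the gain from the new carbon-nitrogen bond and from ion solvation.

Several numbers can all be correct for one saddle point, so you need a convention. What follows is electronic energy at ωB97M-V/def2-TZVP on geometries from B3LYP-D3(BJ)/ma-def2-SVP (with p functions on hydrogen) in a conductor-like polarizable continuum model of acetonitrile, with each barrier counted from the separated molecules, wherever nothing else is named; the geometries were optimised in that medium too.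

How high is the climb, then? The calculation gives a 16.7 kcal/mol barrier at ωB97M-V/def2-TZVP//B3LYP-D3(BJ)/ma-def2-SVP (with p functions on hydrogen) in a conductor-like polarizable continuum model of acetonitrile, in electronic energy, above the separated molecules. The blind forecast of 21.0 kcal/mol for the barrier in electronic energy above the separated molecules at ωB97M-V/def2-TZVP//B3LYP-D3(BJ)/ma-def2-SVP (with p functions on hydrogen) in a conductor-like polarizable continuum model of acetonitrile lies 4.3 kcal/mol over the calculated value.

Now hold the structures still and change the method. Level after level on the same structures (the saddle point and the minima on both sides, from B3LYP-D3(BJ)/ma-def2-SVP (with p functions on hydrogen)), the barrier in electronic energy above the separated molecules in a conductor-like polarizable continuum model of acetonitrile reads 12.1 kcal/mol at B3LYP-D3(BJ)/ma-def2-SVP (with p functions on hydrogen), 12.7 kcal/mol at B3LYP-D3(BJ)/def2-TZVP, 17.5 kcal/mol at ωB97X-D/def2-TZVP and 16.7 kcal/mol at ωB97M-V/def2-TZVP.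

What about the medium? Going from the gas phase to a conductor-like polarizable continuum model of dichloromethane at B3LYP-D3(BJ)/ma-def2-SVP (with p functions on hydrogen), both on the geometries optimised in a conductor-like polarizable continuum model of acetonitrile, in electronic energy, lowers the barrier, counted from the separated molecules, by 3.4 kcal/mol. In the next case, going from the gas phase to a conductor-like polarizable continuum model of acetonitrile at B3LYP-D3(BJ)/ma-def2-SVP (with p functions on hydrogen), both on the geometries optimised in a conductor-like polarizable continuum model of acetonitrile, in electronic energy, lowers the barrier, counted from the separated molecules, by 3.8 kcal/mol. And finally, going from the gas phase to a conductor-like polarizable continuum model of water at B3LYP-D3(BJ)/ma-def2-SVP (with p functions on hydrogen), both on the geometries optimised in a conductor-like polarizable continuum model of acetonitrile, in electronic energy, lowers the barrier, counted from the separated molecules, by 3.9 kcal/mol.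

Where does the step lead? The path ends with a -25.8 kcal/mol reaction energy at ωB97M-V/def2-TZVP//B3LYP-D3(BJ)/ma-def2-SVP (with p functions on hydrogen) in a conductor-like polarizable continuum model of acetonitrile, in electronic energy, between the minima at the two ends of the path. Beside it stands a -29.3 kcal/mol reaction energy at B3LYP-D3(BJ)/ma-def2-SVP (with p functions on hydrogen) in a conductor-like polarizable continuum model of acetonitrile, in electronic energy, between the minima at the two ends of the path. The step also shows a -23.0 kcal/mol reaction energy at ωB97M-V/def2-TZVP//B3LYP-D3(BJ)/ma-def2-SVP (with p functions on hydrogen) in a conductor-like polarizable continuum model of acetonitrile, in electronic energy, between the separate, relaxed molecules of the two sides. The blind forecast of -10.0 kcal/mol for the reaction energy in electronic energy between the separate, relaxed molecules of the two sides at ωB97M-V/def2-TZVP//B3LYP-D3(BJ)/ma-def2-SVP (with p functions on hydrogen) in a conductor-like polarizable continuum model of acetonitrile lies 13.0 kcal/mol over the calculated value.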